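`C[CH:2]=[C:7]=O.FC=[C:4]=[O:8]`

The forecaster thought at once of C2 as a nucleophile reaching for the central carbon C4. I hold that thought and read the drawing line by line. As drawn, from left to right, this step is a [2+2] cycloaddition of two ketenes to a 4-alkylidene beta-lactone (the diketene type). Partner A is `C[CH:2]=[C:7]=O`, which bears C2 and C7, and partner B is `[O:8]=[C:4]=CF`, which bears C4 and O8.

I fix the atoms before anything else. C2 carries the methyl group and is doubly bonded to C7. C7 also carries a doubly bonded oxygen. C4 is doubly bonded to O8, and its other neighbour carries the fluorine. Two bonds form, C2-C4 and C7-O8. C2-C7 drops to a single bond. C4-O8 drops to a single bond. The product as drawn holds a four-membered ring. The carbon bearing the fluorine stays outside it, doubly bonded to C4. That settles the drawing, and I commit to it.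

Now I follow the forecaster's reasoning, one step at a time. The forecaster reasoned that the methyl group should make C2 a stronger nucleophile. It reasoned that the fluorine should make C4 a better electrophile. It expected C2-C4 to lead because of that polarity. The forecaster pictured C7-O8 as a bond that would close only in the ring collapse afterward.

I move on to its lengths. The forecaster expected C2-C4 to look like a typical partly formed carbon-carbon bond. It expected C7-O8 to remain a nonbonded contact. The forecaster concluded that the transition state should lie early because only one new bond would have made real progress. It reasoned that the ring would still be open at that point.

The price comes next. The forecaster reasoned that the cost would lie in bringing two flat molecules into a crossed arrangement. It argued that lost translational and rotational freedom should add to that cost. It expected the matched methyl and fluorine substituents to ease the barrier somewhat. It guessed one figure for that barrier above the complex of the two partners.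

I write those items down. Now I take the calculation, energy before geometry. The level is ωB97M-V/def2-TZVP//B3LYP-D3(BJ)/def2-SVP in the gas phase and the energies are given in free energy (low modes after Grimme, 1 M), unless something else is named; a barrier is counted from the complex of the two partners. I split the climb into its parts. The bill opens with 12.1 kcal/mol of electronic energy to distort partner A into its transition-state shape at B3LYP-D3(BJ)/def2-SVP in the gas phase. Next comes 26.2 kcal/mol of electronic energy to distort partner B into its transition-state shape at B3LYP-D3(BJ)/def2-SVP in the gas phase. Against those two stands an electronic interaction energy of -31.6 kcal/mol between the two distorted partners at the transition state at B3LYP-D3(BJ)/def2-SVP in the gas phase. The 12.1 kcal/mol of electronic energy to distort partner A, the 26.2 kcal/mol of electronic energy to distort partner B and the electronic interaction energy of -31.6 kcal/mol between them add up to the barrier of 6.7 kcal/mol in electronic energy above the separated molecules at B3LYP-D3(BJ)/def2-SVP in the gas phase. I move on to the free energy of the step. The calculation arrives at a barrier in free energy (low modes after Grimme, 1 M) above the complex of the two partners at ωB97M-V/def2-TZVP//B3LYP-D3(BJ)/def2-SVP in the gas phase that comes to 15.5 kcal/mol. The blind forecast of 24.0 kcal/mol for the barrier in free energy (low modes after Grimme, 1 M) above the complex of the two partners at ωB97M-V/def2-TZVP//B3LYP-D3(BJ)/def2-SVP in the gas phase was 8.5 kcal/mol too high. The whole step, end to end, carries a -32.4 kcal/mol reaction energy in free energy (low modes after Grimme, 1 M) between the minima at the two ends of the path at ωB97M-V/def2-TZVP//B3LYP-D3(BJ)/def2-SVP in the gas phase.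

Geometry now. I go to the saddle point and take one bond at a time. The optimised structure has a C2-C4 distance of 1.68 Å at the transition state. The forecast of 2.05 Å for C2-C4 was 0.37 Å too long. The same structure also has a C7-O8 distance of 2.50 Å. The forecast of 2.70 Å for C7-O8 was 0.20 Å too long. For scale, I set beside them a C2-C4 distance of 1.51 Å at the product end of the path and a C7-O8 distance of 1.40 Å.

I still need a measure for the electrons and the bonds themselves. Bond orders are Wiberg bond orders in the IAO basis and charges are IAO charges, at B3LYP-D3(BJ)/def2-SVP. I start with the orbitals. The gap from the HOMO of partner A to the LUMO of partner B at B3LYP-D3(BJ)/def2-SVP, 4.0 eV, is smaller than the gap from the HOMO of partner B to the LUMO of partner A at B3LYP-D3(BJ)/def2-SVP, 5.6 eV. Then the charge: partner A has given up 0.49 e of charge at the transition state.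

How far has each new bond come? C2-C4 has made 68% of its change in bond order at the transition state. C7-O8 has made 12% of its change in bond order. The two remaining bonds show a C2-C7 bond order of 1.21 and a C4-O8 bond order of 1.48. I note a synchronicity of 0.30 at the transition state. On average the two forming bonds stand at 40% of their change in bond order at the transition state. The blind forecast that the transition state would be early holds: this is an early transition state.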